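`C/[N:4]=[N+:2](\C)[N-:9]c1ccccc1.FC(F)(F)[C:1]#[CH:3]>>C[N:4]1[N:2](C)[N:9](c2ccccc2)[CH:3]=[C:1]1C(F)(F)F`

`C/[N:4]=[N+:2](\C)[N-:9]c1c(F)c(F)c(F)c(F)c1F.FC(F)(F)[C:1]#[CH:3]>>C[N:4]1[N:2](C)[N:9](c2c(F)c(F)c(F)c(F)c2F)[CH:3]=[C:1]1C(F)(F)F`

Read from left to right, both reactions drawn here are of one class: each is a 1,3-dipolar cycloaddition of an azimine to an alkyne.

The phenyl member and the pentafluorophenyl member share one alkyne and one chain of three nitrogen atoms. The alkyne is terminal: C3 carries a hydrogen atom, and C1 carries a trifluoromethyl group. In the azimine, the chain runs N4, N2, N9. N4 bears a methyl group and is drawn with a double bond to N2; N2 bears another methyl group and a formal positive charge; N9 is joined to N2 by a single bond and holds a formal negative charge. The two ends of the chain bond to the two alkyne carbons: N4-C1 forms and N9-C3 forms, in the same step. As drawn, no bond breaks. N4-N2 drops to a single bond, and C1-C3, drawn triple in the alkyne, drops to a double bond. The one group that is changed stands on N9: a phenyl ring in the phenyl member, and in the pentafluorophenyl member a ring with all five of its hydrogen atoms replaced by fluorine. One ring carbon of this group is bonded directly to N9, an atom that takes a new bond. Each product holds a ring of five atoms: N4, N2, N9, C3 and C1, with a double bond between C3 and C1. On this ring stand the methyl groups on N4 and N2, the trifluoromethyl group on C1, the hydrogen atom on C3 and the changed group on N9, and the product carries no formal charges.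

The zero of both barriers is the separated molecules; two barriers that lie 1.0 kcal/mol or less apart count as too close to call; both levels use one set of geometries, optimised at B3LYP-D3(BJ)/def2-SVP; the barriers are given in electronic energy, in the gas phase. At B3LYP/def2-SVP one finds a barrier of 15.9 kcal/mol for the phenyl member and of 14.3 kcal/mol for the pentafluorophenyl member; the pentafluorophenyl member's is the lower by 1.6 kcal/mol. At B3LYP-D3(BJ)/def2-SVP the calculation gives 6.7 kcal/mol for the phenyl member and 5.1 kcal/mol for the pentafluorophenyl member, a gap of 1.6 kcal/mol with the pentafluorophenyl member as the lower. Going from B3LYP/def2-SVP to B3LYP-D3(BJ)/def2-SVP, the barrier of the phenyl member moves by -9.2 kcal/mol, that of the pentafluorophenyl member by -9.2 kcal/mol: taken as the pentafluorophenyl member's barrier less the phenyl member's, the gap is -1.6 kcal/mol before the change and after, the same to the tenth. Over 354 counted pairs, made of 297 reactions of this class, by size, the median move is 8.6 kcal/mol for a barrier and 0.4 kcal/mol for a gap, and eight gaps of ten move by 0.8 kcal/mol or less; the order that is called at B3LYP/def2-SVP, in 214 pairs, stands at B3LYP-D3(BJ)/def2-SVP in 196, is turned round in 2 and is too close to call in 16; this pair is one of those counted. With a further pair of the class in view, carry the gap over from B3LYP/def2-SVP to B3LYP-D3(BJ)/def2-SVP unchanged and allow 0.8 kcal/mol, which covers eight cases of ten; against a gap's 0.4 kcal/mol, a barrier's own median move is 8.6 kcal/mol: twice as much or more; these numbers are on the change of level alone, not on how true either level is. For this pair the gap's move is 0.0 kcal/mol: within the 0.8 kcal/mol that covers eight cases of ten; the pair's order holds: the pentafluorophenyl member has the lower barrier at B3LYP/def2-SVP and at B3LYP-D3(BJ)/def2-SVP.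

How often such an estimate holds was counted on some computed cases of the class; for further cases it may hold less often.

With the geometries unchanged, a better level, ωB97M-V/def2-TZVP, gives barriers of 10.4 kcal/mol for the phenyl member and 11.8 kcal/mol for the pentafluorophenyl member. By those values the phenyl member has the lower barrier, the reverse of the order found above.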